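`C[C:8](C)=[CH:2]Br.C1CC1[C:10](=[O:7])[O:4][OH:3]`

How high is the barrier of the step below, and how does the quoted value depend on the kind of energy and on the point from which it is counted?

The alkene carbon C8 carries two methyl groups, and its neighbour C2 carries a bromine and a hydrogen. In the peracid, O3 bears the hydrogen H3 and is bonded to O4. O4 is bonded to C10, which also carries the carbonyl oxygen O7 and a cyclopropyl ring. The step as drawn is `C[C:8](C)=[CH:2]Br.C1CC1[C:10](=[O:7])[O:4][OH:3]>>C[C:8]1(C)[C@@H:2](Br)[O:3]1.C1CC1[C:10]([OH:7])=[O:4]`. The step drawn here, read from left to right, is an epoxidation of an alkene by a peracid (the Prilezhaev reaction). The bonds C8-O3 and C2-O3 form, C8-C2 drops to a single bond, O3-O4 and O3-H3 break, and H3-O7 forms. O4-C10 rises to a double bond, and C10-O7 drops to a single bond.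

The forecaster reasoned that the two methyl groups would raise the energy of the alkene pi system and stabilize a developing positive charge at C8. It expected the bromine on C2 to counteract part of that donation. The cyclopropyl group on C10 should have only a small effect. The forecaster concluded that the barrier would lie somewhat below that of a simple unactivated alkene. The forecaster argued that two strong carbon-oxygen sigma bonds should outweigh the loss of the weak oxygen-oxygen bond and the carbon-carbon pi bond. The bromine on the epoxide carbon should change that only slightly.

The setting, unless another is named: electronic energy, ωB97M-V/def2-TZVP//B3LYP-D3(BJ)/def2-SVP, the gas phase, with a barrier measured from the separated molecules. The calculation gives a 24.5 kcal/mol barrier at ωB97M-V/def2-TZVP//B3LYP-D3(BJ)/def2-SVP in the gas phase, in electronic energy, above the separated molecules. The blind forecast of 14.0 kcal/mol for the barrier in electronic energy above the separated molecules at ωB97M-V/def2-TZVP//B3LYP-D3(BJ)/def2-SVP in the gas phase lies 10.5 kcal/mol under the calculated value.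

Zero-point energy is the vibrational energy that a molecule keeps even in its lowest vibrational state. With this term included, the saddle point has a 24.2 kcal/mol barrier at ωB97M-V/def2-TZVP//B3LYP-D3(BJ)/def2-SVP in the gas phase, in electronic energy with zero-point energy, above the separated molecules. Enthalpy brings a 24.1 kcal/mol barrier at ωB97M-V/def2-TZVP//B3LYP-D3(BJ)/def2-SVP in the gas phase, in enthalpy, above the separated molecules. The move to free energy brings a 35.9 kcal/mol barrier at ωB97M-V/def2-TZVP//B3LYP-D3(BJ)/def2-SVP in the gas phase, in free energy (harmonic, 1 atm), above the separated molecules. The treatment of low modes after Grimme leads to a 37.2 kcal/mol barrier at ωB97M-V/def2-TZVP//B3LYP-D3(BJ)/def2-SVP in the gas phase, in free energy (low modes after Grimme, 1 atm), above the separated molecules. Under the other standard state, the harmonic treatment yields a 34.0 kcal/mol barrier at ωB97M-V/def2-TZVP//B3LYP-D3(BJ)/def2-SVP in the gas phase, in free energy (harmonic, 1 M), above the separated molecules, and the low-mode treatment yields a 35.3 kcal/mol barrier at ωB97M-V/def2-TZVP//B3LYP-D3(BJ)/def2-SVP in the gas phase, in free energy (low modes after Grimme, 1 M), above the separated molecules.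

The second starting point is the complex that the two molecules form. Its count yields a 29.3 kcal/mol barrier at ωB97M-V/def2-TZVP//B3LYP-D3(BJ)/def2-SVP in the gas phase, in electronic energy, above the complex of the two partners. The same zero in free energy yields a 30.9 kcal/mol barrier at ωB97M-V/def2-TZVP//B3LYP-D3(BJ)/def2-SVP in the gas phase, in free energy (harmonic, 1 atm), above the complex of the two partners. Counted from the complex of the two partners the barrier in electronic energy at B3LYP-D3(BJ)/def2-SVP in the gas phase is 7.2 kcal/mol higher than counted from the separated molecules. Keep basis-set superposition in mind: with a double-zeta basis, partners that sit close use each other's basis functions, so the complex and the saddle point both come out a few kcal/mol too low relative to the separated molecules.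

The step ends at a -55.2 kcal/mol reaction energy at ωB97M-V/def2-TZVP//B3LYP-D3(BJ)/def2-SVP in the gas phase, in electronic energy, between the minima at the two ends of the path. The path also shows a -55.1 kcal/mol reaction energy at B3LYP-D3(BJ)/def2-SVP in the gas phase, in electronic energy, between the minima at the two ends of the path. The calculation adds a -52.2 kcal/mol reaction energy at ωB97M-V/def2-TZVP//B3LYP-D3(BJ)/def2-SVP in the gas phase, in electronic energy, between the separate, relaxed molecules of the two sides. Concerning the overall energy, the blind forecast of -50.0 kcal/mol for the reaction energy in electronic energy between the separate, relaxed molecules of the two sides at ωB97M-V/def2-TZVP//B3LYP-D3(BJ)/def2-SVP in the gas phase lies 2.2 kcal/mol over the calculated value.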